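A: In `C[C@H:4]1[C:3](c2ccccc2F)=[CH:2][CH2:5][S:8]1(=O)=O` the ring has five atoms: S8, C4, C3, C2 and C5. C4 is bonded to the sulfur and carries a methyl group and one hydrogen. C3 carries the ortho-fluorinated phenyl ring and is joined by the ring double bond to C2. C5 is a methylene, and it is the second carbon on the sulfur, which also bears its two oxygens.

B: And the other starting structure?

A: `C[C@@H:4]1[C:3](c2ccccc2F)=[CH:2][CH2:5][S:8]1(=O)=O` differs in the configuration at C4, so it is the mirror image of the first, but either enantiomer can take either of the two reaction paths. Every group stands on the same atom as before.

B: Which bonds change?

A: The same ones on both paths. C4-S8 and C5-S8 break, and sulfur dioxide leaves as a separate molecule. C4-C3 rises to a double bond, C2-C5 rises to a double bond, and C3-C2 drops to a single bond. The Z-alkene path is written `C[C@H:4]1[C:3](c2ccccc2F)=[CH:2][CH2:5][S:8]1(=O)=O>>C/[CH:4]=[C:3](\c1ccccc1F)[CH:2]=[CH2:5].O=[S:8]=O`.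

B: So the aryl ring ends up on an inner carbon of a diene?

A: Yes, on C3. The methyl group stays on C4, and C5 becomes the methylene end of the chain of four carbons.

B: Then the fork lies in the diene alone?

A: Yes. The Z-alkene path ends in `[CH2:5]=[CH:2]/[C:3](=[CH:4]/C)c1ccccc1F`, and the E-alkene path ends in `[CH2:5]=[CH:2]/[C:3](=[CH:4]\C)c1ccccc1F`. The two dienes differ in the geometry of the C4-C3 double bond.

B: What would one expect from the structures alone?

A: The forecaster reasoned that the methyl group on C4 would swing one way or the other as the ring opened. On the Z-alkene path the methyl group would end up beside the aryl ring. That ring would have to twist out of conjugation to make room, and its ortho fluorine should add to the trouble. On the E-alkene path the methyl group would stand beside the vinyl group on C3, and that thinner group could rotate away. The forecaster argued that the aryl group would decide the matter. The forecaster expected that the E-alkene path would have the lower barrier, and it guessed a figure for the gap.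

B: Throughout, energies are given in electronic energy at ωB97M-V/def2-TZVP//B3LYP-D3(BJ)/def2-SVP in the gas phase, unless something else is named, and a barrier is counted from the reactant at its lowest located minimum. The blind forecast that the E-alkene path would have the lower barrier does not hold: the barrier in electronic energy above the reactant at its lowest located minimum at ωB97M-V/def2-TZVP//B3LYP-D3(BJ)/def2-SVP in the gas phase on the E-alkene path, 38.3 kcal/mol, is higher than that on the Z-alkene path, 32.7 kcal/mol. On the size of the gap, the blind forecast of 1.5 kcal/mol for the gap by which the E-alkene path would lie below the other, both barriers taken in electronic energy above the reactant at its lowest located minimum at ωB97M-V/def2-TZVP//B3LYP-D3(BJ)/def2-SVP in the gas phase, came out 7.1 kcal/mol too large.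

A: Take the transition states next. What do the two paths share?

B: The bond orders are of Wiberg's kind, in the IAO basis, at B3LYP-D3(BJ)/def2-SVP. On that footing, the two paths are about the same in the C4-S8 distance, the mean share of their change in bond order that the two breaking bonds have made and the synchronicity, all at the transition state. The transition state is central in both paths.

A: Where do they part?

B: At C5-S8. The optimised structures show 2.21 Å for C4-S8 and 2.39 Å for C5-S8 at the Z-alkene transition state, and 2.21 Å for C4-S8 and 2.48 Å for C5-S8 at the E-alkene transition state. Set side by side, C5-S8 at the Z-alkene transition state, 2.39 Å, is shorter than that bond at the E-alkene transition state, 2.48 Å.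

A: And how far has each breaking bond come at the E-alkene transition state?

B: For that structure, at the E-alkene transition state, C4-S8 is less advanced than C5-S8.

A: Put the two barriers next to each other.

B: In the calculation, the barrier in electronic energy above the reactant at its lowest located minimum at ωB97M-V/def2-TZVP//B3LYP-D3(BJ)/def2-SVP in the gas phase of the E-alkene path lies 5.6 kcal/mol above that of the Z-alkene path. The Z-alkene path is favoured over the E-alkene path, of the paths computed.

A: Does the C5-S8 distance at the transition state go with the barrier here?

B: In this pair the lower barrier in electronic energy above the reactant at its lowest located minimum at ωB97M-V/def2-TZVP//B3LYP-D3(BJ)/def2-SVP in the gas phase goes with the shorter C5-S8 distance at the transition state.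

A: Now the reaction energies.

B: The reaction energy in electronic energy between the separate, relaxed molecules of the two sides at ωB97M-V/def2-TZVP//B3LYP-D3(BJ)/def2-SVP in the gas phase on the E-alkene path, 21.1 kcal/mol, is higher than that on the Z-alkene path, 18.8 kcal/mol.

A: And the barriers at the level used for the geometries?

B: The barrier in electronic energy above the reactant at its lowest located minimum at B3LYP-D3(BJ)/def2-SVP in the gas phase on the Z-alkene path, 19.3 kcal/mol, is lower than that on the E-alkene path, 23.3 kcal/mol.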